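Start with what sits on the reacting atoms as drawn. The nitrile oxide `O=[N+]([O-])c1cccc([C:2]#[N+:8][O-:3])c1` has C2 at one end of its chain, bonded to N8, with O3 at the other end. C2 also carries a benzene ring, and that ring bears a nitro group in the meta position. The alkyne `C[C:7]#[CH:4]` has a methyl group on C7 and a hydrogen on C4.

The atoms that can take new bonds are C2 and O3 on one partner, C7 and C4 on the other. N8 stays bonded to both C2 and O3, so a ring of five atoms closes whichever way the partners line up. Two pairings are open. In the substituted carbon at carbon path, drawn as `O=[N+]([O-])c1cccc([C:2]#[N+:8][O-:3])c1.C[C:7]#[CH:4]>>C[c:7]1[c:2](-c2cccc([N+](=O)[O-])c2)[n:8][o:3][cH:4]1`, C2-C7 forms and O3-C4 forms. That joins the methyl-bearing carbon to the aryl-bearing carbon and gives `Cc1conc1-c1cccc([N+](=O)[O-])c1`. In the substituted carbon at oxygen path, drawn as `O=[N+]([O-])c1cccc([C:2]#[N+:8][O-:3])c1.C[C:7]#[CH:4]>>C[c:7]1[o:3][n:8][c:2](-c2cccc([N+](=O)[O-])c2)[cH:4]1`, C2-C4 forms and O3-C7 forms. That joins the methyl-bearing carbon to oxygen and gives `C[c:7]1[cH:4][c:2](-c2cccc([N+](=O)[O-])c2)[n:8][o:3]1`. C2, O3, C4 and C7 take part in both; the pairing is what differs.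

From these structures alone the forecaster reasoned that the nitro group would pull down the empty orbital of the nitrile oxide. It reasoned that the main contact should then run from the filled orbital of the alkyne into that empty orbital. The forecaster expected the filled orbital to have its bigger lobe on C4, and the empty orbital should be biggest at C2. Matching the big lobes would pair C2 with C4. The forecaster thought that O3 would give the methyl group more room than C2 with its aryl ring. The forecaster expected that the substituted carbon at oxygen path would have the lower barrier. A methyl group should polarize the alkyne only weakly, so the forecaster expected a clear but limited gap between the two barriers.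

Unless something else is named, barriers are counted from the separated molecules and given in electronic energy, in the gas phase, at ωB97M-V/def2-TZVP//B3LYP-D3(BJ)/def2-SVP. Now the order of the two barriers. The blind forecast that the substituted carbon at oxygen path would have the lower barrier holds: the barrier in electronic energy above the separated molecules at ωB97M-V/def2-TZVP//B3LYP-D3(BJ)/def2-SVP in the gas phase on the substituted carbon at carbon path, 16.7 kcal/mol, is higher than that on the substituted carbon at oxygen path, 14.2 kcal/mol. The blind forecast of 2.0 kcal/mol for the gap by which the substituted carbon at oxygen path would lie below the other, both barriers taken in electronic energy above the separated molecules at ωB97M-V/def2-TZVP//B3LYP-D3(BJ)/def2-SVP in the gas phase, came out 0.5 kcal/mol too small, which counts as a hit.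

With the barriers in hand, go back to the structures at the top of each climb. For how far the bonds have come there, the bond orders are of Wiberg's kind, in the IAO basis, at B3LYP-D3(BJ)/def2-SVP. One optimised structure has 2.27 Å for C2-C7 and 2.27 Å for O3-C4 at the transition state of the substituted carbon at carbon path. C2-C7 and O3-C4 are about equally far along at the transition state of the substituted carbon at carbon path. The other optimised structure has 2.22 Å for C2-C4 and 2.43 Å for O3-C7 at the transition state of the substituted carbon at oxygen path.

Now the two paths side by side. The substituted carbon at oxygen path is favoured over the substituted carbon at carbon path, of the paths computed: the barrier in electronic energy above the separated molecules at ωB97M-V/def2-TZVP//B3LYP-D3(BJ)/def2-SVP in the gas phase of the substituted carbon at oxygen path lies 2.5 kcal/mol below that of the substituted carbon at carbon path.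

What sets the two transition states apart? Their place along the path comes next. The transition state is early in both paths. The mean share of their change in bond order that the two forming bonds have made at the transition state of the substituted carbon at carbon path, 20%, and that at the transition state of the substituted carbon at oxygen path, 18%, are about the same. And how evenly do the two new bonds grow on each path? The synchronicity at the transition state of the substituted carbon at carbon path, 0.93, is larger than that at the transition state of the substituted carbon at oxygen path, 0.80.

Then the products. The reaction energy in electronic energy between the separate, relaxed molecules of the two sides at ωB97M-V/def2-TZVP//B3LYP-D3(BJ)/def2-SVP in the gas phase on the substituted carbon at carbon path, -83.2 kcal/mol, is higher than that on the substituted carbon at oxygen path, -87.7 kcal/mol.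

One last look goes to the same two barriers from the geometry calculations. The barrier in electronic energy above the separated molecules at B3LYP-D3(BJ)/def2-SVP in the gas phase on the substituted carbon at carbon path, 12.8 kcal/mol, is higher than that on the substituted carbon at oxygen path, 9.8 kcal/mol.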